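Start with what the drawing of `[CH:5]#[N+:1][O-:4].CC(=O)C1=CC(=O)[CH:2]=[CH:7]C1=O>>CC(=O)C1=CC(=O)[C@H:2]2[O:4][N:1]=[CH:5][C@H:7]2C1=O` puts on the reacting atoms. C5 carries one hydrogen and is triply bonded to N1, which bears the positive formal charge; O4, bonded to N1, bears the negative one. In the six-membered ring of the other partner, C2 and C7 each carry one hydrogen and share a double bond, and each is bonded to a ring carbonyl carbon. The acetyl group stands on the ring carbon next to the carbonyl carbon on the side of C7. The carbonyl carbon on the side of C2 has a ring carbon with one hydrogen as its neighbour. So the two ends of the double bond have different surroundings.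

What has to change? Two bonds form, C5-C7 and O4-C2, and the product holds a five-membered ring of O4, N1, C5, C7 and C2. C7-C2 drops to a single bond, and C5-N1 drops to a double bond. The step drawn here, read from left to right, is a 1,3-dipolar cycloaddition of a nitrile oxide to an alkene.

Where do the structures behind the energies come from? The saddle point and the minima on both sides were optimised at B3LYP-D3(BJ)/def2-SVP, and at the saddle point the reacting atoms form a ring of five atoms. Every other level here is a single point on that set of geometries. A sceptic therefore has two questions to ask. What barrier does each level give? And how far does each number lie from the one at the level where the geometries were found?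

Unless something else is named, barriers are counted from the separated molecules and given in electronic energy, in the gas phase, at B3LYP-D3(BJ)/def2-SVP. The step has a barrier that comes to 6.7 kcal/mol in electronic energy above the separated molecules at B3LYP-D3(BJ)/def2-SVP in the gas phase. What do the single points make of this saddle point? The calculation arrives at a barrier that comes to 11.6 kcal/mol in electronic energy above the separated molecules at B3LYP/6-31G(d)//B3LYP-D3(BJ)/def2-SVP in the gas phase. The next single point yields a barrier that comes to 5.0 kcal/mol in electronic energy above the separated molecules at B3LYP-D3(BJ)/6-31G(d)//B3LYP-D3(BJ)/def2-SVP in the gas phase. A further level brings a barrier that comes to 10.2 kcal/mol in electronic energy above the separated molecules at M06-2X/6-31G(d)//B3LYP-D3(BJ)/def2-SVP in the gas phase. The remaining one returns a barrier that comes to 11.7 kcal/mol in electronic energy above the separated molecules at M06-2X/6-311+G(d,p)//B3LYP-D3(BJ)/def2-SVP in the gas phase.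

And the two ends of the path, what lies between them? The step comes with a reaction energy that comes to -33.1 kcal/mol in electronic energy between the separate, relaxed molecules of the two sides at B3LYP-D3(BJ)/def2-SVP in the gas phase. The single points, taken in the order used for the barriers, open with a reaction energy that comes to -32.0 kcal/mol in electronic energy between the separate, relaxed molecules of the two sides at B3LYP/6-31G(d)//B3LYP-D3(BJ)/def2-SVP in the gas phase. Next stands a reaction energy that comes to -37.7 kcal/mol in electronic energy between the separate, relaxed molecules of the two sides at B3LYP-D3(BJ)/6-31G(d)//B3LYP-D3(BJ)/def2-SVP in the gas phase. The third entry is a reaction energy that comes to -43.6 kcal/mol in electronic energy between the separate, relaxed molecules of the two sides at M06-2X/6-31G(d)//B3LYP-D3(BJ)/def2-SVP in the gas phase. The series closes with a reaction energy that comes to -39.8 kcal/mol in electronic energy between the separate, relaxed molecules of the two sides at M06-2X/6-311+G(d,p)//B3LYP-D3(BJ)/def2-SVP in the gas phase.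

How large is each gap in the barrier, then, once the level of the geometries serves as the measure? Begin where the barriers began: with B3LYP-D3(BJ)/def2-SVP as the reference, B3LYP/6-31G(d)//B3LYP-D3(BJ)/def2-SVP gives a barrier, counted from the separated molecules, that is 4.9 kcal/mol higher, in electronic energy in the gas phase. For the second single point, with B3LYP-D3(BJ)/def2-SVP as the reference, B3LYP-D3(BJ)/6-31G(d)//B3LYP-D3(BJ)/def2-SVP gives a barrier, counted from the separated molecules, that is 1.7 kcal/mol lower, in electronic energy in the gas phase. The third gap needs stating too: with B3LYP-D3(BJ)/def2-SVP as the reference, M06-2X/6-31G(d)//B3LYP-D3(BJ)/def2-SVP gives a barrier, counted from the separated molecules, that is 3.5 kcal/mol higher, in electronic energy in the gas phase. Finally, with B3LYP-D3(BJ)/def2-SVP as the reference, M06-2X/6-311+G(d,p)//B3LYP-D3(BJ)/def2-SVP gives a barrier, counted from the separated molecules, that is 5.0 kcal/mol higher, in electronic energy in the gas phase.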